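How much does the barrier of this step change when the level of theory changes?

Let us read the step as drawn: `O=C1CC/[N+:5](=[CH:4]\c2ccc(Br)cc2)[N-:6]1.C[CH:8]=[O:2]>>C[C@@H:8]1[C@@H:4](c2ccc(Br)cc2)[N:5]2CCC(=O)[N:6]2[O:2]1`. On the left, C4 carries one hydrogen and a benzene ring with a bromine atom on it, and a double bond joins C4 to N5. N5 bears the formal positive charge, and N6, bonded to it, bears the formal negative charge. N6 also sits next to the carbonyl group of the five-membered ring that holds both nitrogens. On the partner, C8 carries a methyl group and one hydrogen, and a double bond joins C8 to O2. Two bonds form, C4-C8 and N6-O2. C4-N5 drops to a single bond, and C8-O2 drops to a single bond. The product holds a new ring through C4, C8, O2, N6 and N5, and this ring shares both nitrogens with the old one.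

As drawn, from left to right, this step is a 1,3-dipolar cycloaddition of an azomethine imine to a carbonyl group. This way round is one of two ways in which these two partners could add; calculation alone does not settle which way such partners take in an experiment.

The saddle point of this path has the exo shape. It and the minima on both sides were optimised at B3LYP-D3(BJ)/def2-SVP in the gas phase, and every other level here is a single point on those geometries. Two questions are open. How high is the barrier at the geometry's own level? And how far from that number does each single point land?

Unless the sentence names something else, read every energy as electronic energy at B3LYP-D3(BJ)/def2-SVP in the gas phase and every barrier as measured from the separated molecules. The calculation finds a barrier of 20.2 kcal/mol at B3LYP-D3(BJ)/def2-SVP in the gas phase, in electronic energy, above the separated molecules. Beside it stands an 11.9 kcal/mol reaction energy at B3LYP-D3(BJ)/def2-SVP in the gas phase, in electronic energy, between the separate, relaxed molecules of the two sides.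

Two levels come next whose names begin alike, one basis set after the other. What does each give for the barrier and for the reaction energy? The first of the pair yields a barrier of 28.2 kcal/mol at B3LYP/def2-SVP//B3LYP-D3(BJ)/def2-SVP in the gas phase, in electronic energy, above the separated molecules. Alongside it comes a 22.4 kcal/mol reaction energy at B3LYP/def2-SVP//B3LYP-D3(BJ)/def2-SVP in the gas phase, in electronic energy, between the separate, relaxed molecules of the two sides. Going from B3LYP-D3(BJ)/def2-SVP to B3LYP/def2-SVP//B3LYP-D3(BJ)/def2-SVP, in electronic energy in the gas phase, raises the barrier, counted from the separated molecules, by 8.0 kcal/mol.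

The second of the pair delivers a barrier of 26.6 kcal/mol at B3LYP/6-31G(d)//B3LYP-D3(BJ)/def2-SVP in the gas phase, in electronic energy, above the separated molecules. With it goes a 21.8 kcal/mol reaction energy at B3LYP/6-31G(d)//B3LYP-D3(BJ)/def2-SVP in the gas phase, in electronic energy, between the separate, relaxed molecules of the two sides. Going from B3LYP-D3(BJ)/def2-SVP to B3LYP/6-31G(d)//B3LYP-D3(BJ)/def2-SVP, in electronic energy in the gas phase, raises the barrier, counted from the separated molecules, by 6.4 kcal/mol.

Two levels remain, and the same two questions apply to each. The first of these brings a barrier of 24.6 kcal/mol at M06-2X/def2-TZVP//B3LYP-D3(BJ)/def2-SVP in the gas phase, in electronic energy, above the separated molecules. Its partner number is an 8.5 kcal/mol reaction energy at M06-2X/def2-TZVP//B3LYP-D3(BJ)/def2-SVP in the gas phase, in electronic energy, between the separate, relaxed molecules of the two sides. Going from B3LYP-D3(BJ)/def2-SVP to M06-2X/def2-TZVP//B3LYP-D3(BJ)/def2-SVP, in electronic energy in the gas phase, raises the barrier, counted from the separated molecules, by 4.4 kcal/mol.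

The last single point arrives at a barrier of 20.9 kcal/mol at PBE0-D3(BJ)/def2-TZVP//B3LYP-D3(BJ)/def2-SVP in the gas phase, in electronic energy, above the separated molecules. Next to that stands a 9.7 kcal/mol reaction energy at PBE0-D3(BJ)/def2-TZVP//B3LYP-D3(BJ)/def2-SVP in the gas phase, in electronic energy, between the separate, relaxed molecules of the two sides. Going from B3LYP-D3(BJ)/def2-SVP to PBE0-D3(BJ)/def2-TZVP//B3LYP-D3(BJ)/def2-SVP, in electronic energy in the gas phase, moves the barrier, counted from the separated molecules, by 0.7 kcal/mol: the two values count as about the same.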